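Let me start from the drawing. The reactant is `C[B:6](C)[C@@H:5]1[CH:4]=[CH:9][CH:8]=[C:2]1c1cccc(Cl)c1`. I see a five-membered ring with a dimethylboryl group on C5. Boron is B6, and it carries two methyl groups. C5 also bears one hydrogen, and it is the one saturated ring carbon. On one side of C5 stands C2, which carries the chlorophenyl group. On the other side stands C4, which carries a hydrogen. The ring has two drawn double bonds, C4-C9 and C2-C8.

Now the fork. B6-C5 breaks on both paths. Boron has two neighbouring carbons to go to, and I take them one at a time.

One path is the shift onto the substituted carbon: `C[B:6](C)[C@@H:5]1[CH:4]=[CH:9][CH:8]=[C:2]1c1cccc(Cl)c1>>C[B:6](C)[C@:2]1(c2cccc(Cl)c2)[CH:5]=[CH:4][CH:9]=[CH:8]1`. Here B6-C2 forms. C5-C4 and C8-C9 rise to double bonds, while C2-C8 and C9-C4 drop to single bonds. C2 then bears boron and the chlorophenyl group on one ring carbon.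

The other path is the shift away from the group: `C[B:6](C)[C@H:5]1[CH:4]=[CH:9][CH:8]=[C:2]1c1cccc(Cl)c1>>C[B:6](C)[C@@H:4]1[CH:5]=[C:2](c2cccc(Cl)c2)[CH:8]=[CH:9]1`. This path is drawn from the mirror image of the reactant above, but either enantiomer can take either path. Here B6-C4 forms. C5-C2 and C9-C8 rise to double bonds, while C4-C9 and C8-C2 drop to single bonds. The chlorophenyl group stays on a double-bonded carbon.

From the structures alone, the forecaster reasoned that the comparison would come down to what the receiving carbon offers. The shift onto C4 should leave the aryl group conjugated with the diene. It should also form the new bond at a ring carbon bearing a hydrogen. The shift onto C2 would attach boron to a carbon that already bears the aryl group. That aryl group would be twisted out of the plane of the remaining diene and would give up its conjugation. The forecaster judged that the product of that path would be the less stable isomer. The forecaster expected that part of this penalty would reach the barrier. The forecaster expected that the shift away from the group would have the lower barrier. It also guessed a size for the gap.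

Unless something else is named, an energy here is an electronic energy at ωB97M-V/def2-TZVP on geometries from B3LYP-D3(BJ)/def2-SVP in the gas phase, and a barrier is counted from the reactant at its lowest located minimum. As to the order of the two barriers, the blind forecast that the shift away from the group path would have the lower barrier holds: the barrier in electronic energy above the reactant at its lowest located minimum at ωB97M-V/def2-TZVP//B3LYP-D3(BJ)/def2-SVP in the gas phase on the shift away from the group path, 4.0 kcal/mol, is lower than that on the shift onto the substituted carbon path, 7.5 kcal/mol. The blind forecast of 4.0 kcal/mol for the gap by which the shift away from the group path would lie below the other, both barriers taken in electronic energy above the reactant at its lowest located minimum at ωB97M-V/def2-TZVP//B3LYP-D3(BJ)/def2-SVP in the gas phase, came out 0.5 kcal/mol too large, which counts as a hit.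

I go to the saddle points now. The bond orders are of Wiberg's kind, in the IAO basis and the charges are IAO charges, at B3LYP-D3(BJ)/def2-SVP. I begin with the shift onto the substituted carbon. There I find lengths of 1.76 Å for B6-C2 and 1.87 Å for B6-C5 at the transition state of the shift onto the substituted carbon path. On position along the path, the transition state of the shift onto the substituted carbon path is late. The receiving carbon has -0.06 e on C2 at the transition state of the shift onto the substituted carbon path.

Then the other path. Its saddle point has lengths of 1.76 Å for B6-C4 and 1.81 Å for B6-C5 at the transition state of the shift away from the group path. The transition state of the shift away from the group path is central. That saddle point also has -0.20 e on C4 at the transition state of the shift away from the group path. I still have the two atoms that both paths share to compare. The two paths are about the same in the charge on B6 and the charge on C5, all at the transition state.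

Both saddle points are in hand, and I commit. The shift away from the group path is favoured over the shift onto the substituted carbon path, of the paths computed. As one gap, the barrier in electronic energy above the reactant at its lowest located minimum at ωB97M-V/def2-TZVP//B3LYP-D3(BJ)/def2-SVP in the gas phase of the shift onto the substituted carbon path lies 3.5 kcal/mol above that of the shift away from the group path.

Next I turn to the two products. The reaction energy in electronic energy between the separate, relaxed molecules of the two sides at ωB97M-V/def2-TZVP//B3LYP-D3(BJ)/def2-SVP in the gas phase on the shift onto the substituted carbon path, 5.8 kcal/mol, is higher than that on the shift away from the group path, 1.7 kcal/mol.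

I take one further look at the barriers, on the geometries' own footing: the barrier in electronic energy above the reactant at its lowest located minimum at B3LYP-D3(BJ)/def2-SVP in the gas phase on the shift away from the group path, 5.0 kcal/mol, is lower than that on the shift onto the substituted carbon path, 9.7 kcal/mol.

One bond remains to set side by side, the breaking bond that both paths share. B6-C5 at the transition state of the shift onto the substituted carbon path, 1.87 Å, is longer than that bond at the transition state of the shift away from the group path, 1.81 Å.

Does the B6-C5 distance at the transition state go along with the barrier here?

In this pair the lower barrier in electronic energy above the reactant at its lowest located minimum at ωB97M-V/def2-TZVP//B3LYP-D3(BJ)/def2-SVP in the gas phase goes with the shorter B6-C5 distance at the transition state.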